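`Fc1ccccc1[C@@H:2]([F:8])[CH2:1][SiH3:9]`

We have a two-carbon chain on the board: C2 carries F8 and a benzene ring with a fluorine of its own, and C1 next to it carries the silyl group through Si9. The whole step reads `Fc1ccccc1[C@@H:2]([F:8])[CH2:1][SiH3:9]>>Fc1ccccc1[CH:2]=[CH2:1].[F:8][SiH3:9]`. Reading across, Si9-F8 forms, Si9-C1 breaks, C2-F8 breaks and C1-C2 rises to a double bond. The step drawn here, read from left to right, is a four-centre beta-elimination of a 2-substituted ethylsilane.

From the structures one would expect the trade of a carbon-fluorine and a carbon-silicon bond for a very strong silicon-fluorine bond and a carbon-carbon pi bond to run downhill. The forecaster reasoned that conjugation of the new double bond with the ring should help further. For the climb the forecaster pictured F8 bridging from C2 toward Si9 with Si9 still attached to C1. It thought the syn arrangement would cost energy, and it expected the silicon-fluorine attraction to pay some of that back. Partial positive charge at C2 should draw help from the ring and from the silyl group. The ortho fluorine should counteract this slightly.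

So how high is the climb? Before we write any energy on the board, unless something else is named, an energy here is an electronic energy at ωB97M-V/def2-TZVP on geometries from B3LYP-D3(BJ)/def2-SVP in the gas phase, and a barrier is counted from the reactant at its lowest located minimum. For the climb itself the calculation gives a barrier of 30.8 kcal/mol in electronic energy above the reactant at its lowest located minimum at ωB97M-V/def2-TZVP//B3LYP-D3(BJ)/def2-SVP in the gas phase. On the height of the saddle point, the blind forecast of 28.0 kcal/mol for the barrier in electronic energy above the reactant at its lowest located minimum at ωB97M-V/def2-TZVP//B3LYP-D3(BJ)/def2-SVP in the gas phase was 2.8 kcal/mol too low.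

Now we walk through the kinds of energy. With zero-point energy included we reach a barrier of 29.3 kcal/mol in electronic energy with zero-point energy above the reactant at its lowest located minimum at ωB97M-V/def2-TZVP//B3LYP-D3(BJ)/def2-SVP in the gas phase. Enthalpy comes next, with a barrier of 29.2 kcal/mol in enthalpy above the reactant at its lowest located minimum at ωB97M-V/def2-TZVP//B3LYP-D3(BJ)/def2-SVP in the gas phase. The free energy of activation is the free-energy gap between the saddle point and the reactant, the quantity that sets the rate of the step. The harmonic treatment yields a barrier of 28.9 kcal/mol in free energy (harmonic, 1 atm) above the reactant at its lowest located minimum at ωB97M-V/def2-TZVP//B3LYP-D3(BJ)/def2-SVP in the gas phase. Treating the low modes after Grimme, we write a barrier of 29.2 kcal/mol in free energy (low modes after Grimme, 1 atm) above the reactant at its lowest located minimum at ωB97M-V/def2-TZVP//B3LYP-D3(BJ)/def2-SVP in the gas phase. Switching the standard state, we have a barrier of 28.9 kcal/mol in free energy (harmonic, 1 M) above the reactant at its lowest located minimum at ωB97M-V/def2-TZVP//B3LYP-D3(BJ)/def2-SVP in the gas phase and a barrier of 29.2 kcal/mol in free energy (low modes after Grimme, 1 M) above the reactant at its lowest located minimum at ωB97M-V/def2-TZVP//B3LYP-D3(BJ)/def2-SVP in the gas phase. Going from electronic energy to free energy (low modes after Grimme, 1 M) at B3LYP-D3(BJ)/def2-SVP in the gas phase lowers the barrier, counted from the reactant at its lowest located minimum, by 1.6 kcal/mol.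

From where do we count? Back in electronic energy, the minimum at the reactant end of the path is a starting point of its own, and from it we read a barrier of 27.5 kcal/mol in electronic energy above the minimum at the reactant end of the path at ωB97M-V/def2-TZVP//B3LYP-D3(BJ)/def2-SVP in the gas phase.

Where does the step lead? We write a -20.1 kcal/mol reaction energy in electronic energy between the minima at the two ends of the path at ωB97M-V/def2-TZVP//B3LYP-D3(BJ)/def2-SVP in the gas phase. We also have a -17.6 kcal/mol reaction energy in electronic energy between the minima at the two ends of the path at B3LYP-D3(BJ)/def2-SVP in the gas phase. Then comes a -13.6 kcal/mol reaction energy in electronic energy between the separate, relaxed molecules of the two sides at ωB97M-V/def2-TZVP//B3LYP-D3(BJ)/def2-SVP in the gas phase. The blind forecast of -15.0 kcal/mol for the reaction energy in electronic energy between the separate, relaxed molecules of the two sides at ωB97M-V/def2-TZVP//B3LYP-D3(BJ)/def2-SVP in the gas phase was 1.4 kcal/mol too low, which counts as a hit.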